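`COC(=O)c1ccc([C@H:1]([CH:4]=[CH2:9])[S:3][C:6]#[N:5])cc1>>COC(=O)c1ccc(/[CH:1]=[CH:4]\[CH2:9][N:5]=[C:6]=[S:3])cc1`

`C1CCC([C@@H:1]([CH:4]=[CH2:9])[S:3][C:6]#[N:5])C1>>C1CCC(/[CH:1]=[CH:4]\[CH2:9][N:5]=[C:6]=[S:3])C1`

Each of the two reactions drawn here, read from left to right, is a [3,3]-sigmatropic rearrangement of an allylic cyanate or thiocyanate to an isocyanate or isothiocyanate.

The single change between the two structures is the group on C1: the 4-(methoxycarbonyl)phenyl member carries a benzene ring there, with a methyl ester at the ring position opposite C1, and the cyclopentyl member carries a saturated ring of five carbons, bound through one of them. Each reactant is an allylic thiocyanate. C1 bears one hydrogen, the varied group, a vinyl unit made up of C4 and C9, and the sulfur S3, which is bonded to the cyano carbon C6; C6 is triply bonded to N5. The bond changes are the same in both members. N5-C9 forms, between the cyano nitrogen and the terminal vinyl carbon, and S3-C1 breaks. C4-C9 drops to a single bond, and C1-C4 rises to a double bond. C6-S3 rises to a double bond, and N5-C6 drops from a triple to a double bond. At the transition state the reacting atoms form a ring of six atoms: C1, C4, C9, N5, C6 and S3. The varied group sits directly on C1, an atom that loses its bond to sulfur. The products are allylic isothiocyanates: C9 is a methylene carbon bound to N5, N5 is double-bonded to C6 and C6 to S3, and the varied group and C9 stand cis across the C1-C4 double bond.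

For either member a barrier is the height above the reactant at its lowest located minimum; a gap is called only where it is larger than 1.0 kcal/mol; each structure is optimised at B3LYP-D3(BJ)/def2-SVP, and the harmonic frequencies are computed on it at the same level; the barriers are told at B3LYP-D3(BJ)/def2-SVP, in the gas phase, all of them; 298.15 K and 1 atm, ideal gas, are the conditions of the free energies.

In electronic energy the calculation gives 15.2 kcal/mol for the 4-(methoxycarbonyl)phenyl member and 17.5 kcal/mol for the cyclopentyl member, a gap of 2.3 kcal/mol with the 4-(methoxycarbonyl)phenyl member as the lower.

In free energy, the 4-(methoxycarbonyl)phenyl member has a barrier of 16.5 kcal/mol and the cyclopentyl member one of 18.3 kcal/mol: the 4-(methoxycarbonyl)phenyl member has the lower one, by 1.8 kcal/mol.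

From electronic energy to free energy the 4-(methoxycarbonyl)phenyl member's barrier moves by +1.3 kcal/mol and the cyclopentyl member's by +0.8 kcal/mol; taken as the cyclopentyl member's barrier less the 4-(methoxycarbonyl)phenyl member's, the gap is +2.3 kcal/mol in electronic energy and +1.8 kcal/mol in free energy, a move of 0.5 kcal/mol.

With 206 pairs of 148 reactions of this class counted, a single barrier moves by a median of 0.6 kcal/mol, the gap of a pair by a median of 0.4 kcal/mol, signs left aside; eight of ten gaps keep within 1.1 kcal/mol; where the gap is called in electronic energy, in 141 pairs, the order holds in free energy in 125, turns in none and is too close to call in 16; this pair is one of those counted.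

As for a further pair of this class, carry the gap over from electronic energy to free energy unchanged and allow 1.1 kcal/mol, which covers eight cases of ten; the barriers themselves move somewhat further: 0.6 kcal/mol in the median against 0.4 kcal/mol, less than twice as far; none of these numbers says how accurate the harmonic treatment is.

For this pair the gap's move is 0.5 kcal/mol: within the 1.1 kcal/mol of eight in ten; and the order stands: the lower barrier is the 4-(methoxycarbonyl)phenyl member's in electronic energy and in free energy.

How often such an estimate holds was counted on some computed cases of the class; for further cases it may hold less often.

With the geometries unchanged, a better level, ωB97M-V/def2-TZVP, gives electronic barriers of 25.7 kcal/mol for the 4-(methoxycarbonyl)phenyl member and 26.6 kcal/mol for the cyclopentyl member. By those values the two barriers are too close to rank. In free energy, by the same corrections as above, they become 27.0 kcal/mol for the 4-(methoxycarbonyl)phenyl member and 27.4 kcal/mol for the cyclopentyl member, so there the two barriers are too close to rank.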